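`Fc1ccc([N:2]=[N+:3]=[N-:7])cc1.CCC[C:9]#[N:8]`

Only the group on C9 differs between the two reactions: propyl in one member, 3,5-difluorophenyl in the other. The propyl member is drawn as `Fc1ccc([N:2]=[N+:3]=[N-:7])cc1.CCC[C:9]#[N:8]>>CCC[c:9]1[n:2](-c2ccc(F)cc2)[n:3][n:7][n:8]1`. The 3,5-difluorophenyl member keeps the azide `[N-]=[N+]=Nc1ccc(F)cc1` and takes the nitrile `N#Cc1cc(F)cc(F)c1` as its partner.

C9 is the nitrile carbon. N2-C9 forms at this atom, N7-N8 forms at the nitrile nitrogen, and a ring of five atoms closes. The changed group sits directly on an atom that takes on a new bond. What does the change do to the barrier? How do the two new bonds stand against each other in each member? Where does each reaction end?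

The setting, unless another is named: electronic energy, ωB97M-V/def2-TZVP//B3LYP-D3(BJ)/def2-SVP, the gas phase, with a barrier measured from the separated molecules. In the calculation, from the 3,5-difluorophenyl member to the propyl member the barrier in electronic energy above the separated molecules at ωB97M-V/def2-TZVP//B3LYP-D3(BJ)/def2-SVP in the gas phase goes up by 1.3 kcal/mol, from 25.4 kcal/mol to 26.7 kcal/mol.

Now the transition states. By bond order is meant the Wiberg bond order in the IAO basis, by charge the IAO charge, at B3LYP-D3(BJ)/def2-SVP. The group stands on C9. The bond to look at next is N2-C9, then N7-N8 at the nitrogen end of the nitrile. How does one stand against the other? At the transition state of the propyl member, N2-C9 and N7-N8 are about equally far along. And N2-C9 and N7-N8 are about equally far along at the transition state of the 3,5-difluorophenyl member.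

Where on the path does this point lie? The transition state is early in both members. What of the distances and charges at the reacting atoms? The two members are about the same in the N2-C9 distance, the N7-N8 distance, the charge on N2, the charge on N7 and the charge on C9, all at the transition state. Then there is the nitrile nitrogen, N8: the calculation places -0.27 e on N8 at the transition state of the propyl member, beside -0.25 e on N8 at the transition state of the 3,5-difluorophenyl member.

Each step ends at its ring, and the reaction energy in electronic energy between the separate, relaxed molecules of the two sides at ωB97M-V/def2-TZVP//B3LYP-D3(BJ)/def2-SVP in the gas phase for the propyl member, -29.3 kcal/mol, is higher than that for the 3,5-difluorophenyl member, -31.4 kcal/mol.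

A second pair of barriers remains: the barrier in electronic energy above the separated molecules at B3LYP-D3(BJ)/def2-SVP in the gas phase for the 3,5-difluorophenyl member, 21.0 kcal/mol, and that for the propyl member, 22.0 kcal/mol, are about the same.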